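`C/[N:7]=[N+:3](\C)[N-:5]C(=O)C(F)(F)F.Cl[C:9]#[CH:6]>>C[N:7]1[N:3](C)[N:5](C(=O)C(F)(F)F)[C:9](Cl)=[CH:6]1`

`C/[N:7]=[N+:3](\C)[N-:5]c1cccc(Cl)c1.Cl[C:9]#[CH:6]>>C[N:7]1[N:3](C)[N:5](c2cccc(Cl)c2)[C:9](Cl)=[CH:6]1`

The two reactions drawn here belong to one class: read from left to right, each is a 1,3-dipolar cycloaddition of an azimine to an alkyne.

The single change between the two structures lies on N5. The trifluoroacetyl member bears a trifluoroacetyl group there, attached through its carbonyl carbon, and the 3-chlorophenyl member bears a 3-chlorophenyl group, attached through a ring carbon, with the chlorine meta to the attachment point. Everything else in the two drawings is identical. Each azimine is an open chain of three nitrogens, N7, N3 and N5. N7 and N3 each bear a methyl group, N3 has a formal positive charge and N5 a formal negative charge, and N7 and N3 are joined by a double bond. The partner in both members is a chlorine-substituted terminal alkyne, with the chlorine on C9 and the hydrogen on C6.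

Two bonds form in the same step: N7-C6 and N5-C9. The two ends of the nitrogen chain thereby close onto the two alkyne carbons, and no drawn bond breaks. N7-N3 drops to a single bond. C6-C9, drawn triple in the alkyne, stands as a double bond in the product. The varied group sits directly on N5, an atom that gains a bond, and it is attached to the end of the chain that joins C9, the chlorine-bearing carbon. Each product is a neutral ring of five atoms, N7, N3, N5, C9 and C6, with a methyl group on N7 and on N3, the varied group on N5, chlorine on C9 and hydrogen on C6.

The numbers compared are electronic energies in the gas phase; either member's barrier starts from the separated molecules; each structure is the one optimised at B3LYP-D3(BJ)/def2-SVP, whatever the level of its energy; a gap is called only where it is larger than 1.0 kcal/mol.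

At M06-2X/def2-TZVP one finds a barrier of 15.7 kcal/mol for the trifluoroacetyl member and of 14.4 kcal/mol for the 3-chlorophenyl member; the 3-chlorophenyl member's is the lower by 1.3 kcal/mol.

The barriers at ωB97M-V/def2-TZVP are 13.9 kcal/mol for the trifluoroacetyl member and 13.2 kcal/mol for the 3-chlorophenyl member: the two lie 0.7 kcal/mol apart, too close to call.

Going from M06-2X/def2-TZVP to ωB97M-V/def2-TZVP, the barrier of the trifluoroacetyl member moves by -1.8 kcal/mol, that of the 3-chlorophenyl member by -1.2 kcal/mol; with its sign, as the 3-chlorophenyl member's barrier less the trifluoroacetyl member's, the gap reads -1.3 kcal/mol and then -0.7 kcal/mol: a move of 0.6 kcal/mol.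

Over 570 counted pairs, made of 377 reactions of this class, a single barrier moves by a median of 1.0 kcal/mol, the gap of a pair by a median of 0.4 kcal/mol, signs left aside; eight of ten gaps stay within 0.8 kcal/mol; among the 402 pairs with a called gap at M06-2X/def2-TZVP the order is the same at ωB97M-V/def2-TZVP for 358, the other way round for none and too close to call for 44; the count takes in this pair too.

Should a further pair of this class come up, the gap at ωB97M-V/def2-TZVP is estimated as the gap at M06-2X/def2-TZVP, plus or minus 0.8 kcal/mol in eight cases of ten; a single barrier is another matter: its median move, 1.0 kcal/mol, is at least twice the gap's, 0.4 kcal/mol; these numbers leave aside how near either level comes to the truth.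

With 0.6 kcal/mol, the move of this pair's gap lies within the allowance of 0.8 kcal/mol; and the order that is called at M06-2X/def2-TZVP cannot be called at ωB97M-V/def2-TZVP.

How often such an estimate holds was counted on some computed cases of the class; for further cases it may hold less often.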